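Groups first, read off `C[C:7](=[CH2:1])[CH-:4][N+:8](C1CCC1)=[CH2:6]>>C[C:7]1=[CH:4][N:8](C2CCC2)[CH2:6][CH2:1]1`: C7 carries a methyl group, N8 carries a cyclobutyl group, and C1 and C6 are methylene ends with two hydrogens each. As drawn, from left to right, this step is a 1,5-electrocyclisation of a C-vinyl azomethine ylide. On the left stands an open-chain molecule with two formal charges, minus on C4, which has one hydrogen, and plus on N8. Its double bonds are C7-C1 and N8-C6, and C4 links the two units through its single bonds to C7 and N8. On the right stands a five-membered ring with one nitrogen in it and no formal charge anywhere. New on the product side is C6-C1, which joins the two methylene ends and closes the ring. The drawing has no bond gone outright. C4-C7 rises to a double bond. N8-C6 drops to a single bond, and C7-C1 drops to a single bond. N8 now has three single bonds, to C4, C6 and the cyclobutyl group, and it is bonded directly to a carbon of the new double bond. C7, the other carbon of that double bond, bears the methyl group and is bonded to C1 in the ring. Reaction energies are differences between the reactant and the product, each at its lowest located minimum; electronic energies in the gas phase are used throughout; the geometries come from B3LYP-D3(BJ)/def2-SVP and stay the same at both levels. From M06-2X/def2-TZVP to ωB97M-V/def2-TZVP this step's reaction energy goes from -41.2 kcal/mol to -44.8 kcal/mol; that is a shift of -3.6 kcal/mol. In this class, with 124 steps counted, the shift has a median of -3.5 kcal/mol, eight of ten from -4.4 kcal/mol to -2.1 kcal/mol; this step, one of those counted, lies inside that span. With a further step of this class in hand, take 3.5 kcal/mol off the value at M06-2X/def2-TZVP, and the result estimates that step's reaction energy at ωB97M-V/def2-TZVP; 1.4 kcal/mol is the margin, that span's farthest reach from its median; that margin is on the change of level alone. This step by the rule: -41.2 kcal/mol less 3.5 kcal/mol comes to -44.7 kcal/mol; the calculation at ωB97M-V/def2-TZVP has -44.8 kcal/mol, a gap of 0.1 kcal/mol, inside the margin.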